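`CO/[CH:2]=[CH:5]/[CH:7]=[CH:9]/C.C[C:1]#[C:3]C#N>>CO[C@H:2]1[CH:5]=[CH:7][C@@H:9](C)[C:1](C)=[C:3]1C#N`

`C/[CH:9]=[CH:7]/[CH:5]=[CH:2]/CO.C[C:1]#[C:3]C#N>>C[C@H:9]1[CH:7]=[CH:5][C@@H:2](CO)[C:3](C#N)=[C:1]1C`

Taken from left to right as drawn, each of the two reactions is a Diels-Alder reaction with an alkyne as the dienophile.

In the methoxy member and the hydroxymethyl member alike, the left-hand side holds the same alkyne, with a methyl group on C1 and a cyano group on C3. Beside it stands an open chain whose four central carbons run C2, C5, C7, C9, with double bonds between C2 and C5 and between C7 and C9, and with a methyl group on the chain end C9. The right-hand side of each member is a single molecule, built on a ring of six carbon atoms that runs C2, C5, C7, C9, C1, C3. That side has two new bonds, C9-C1 and C2-C3. No connection between atoms is gone. C5-C2 and C9-C7 drop to single bonds, C7-C5 rises to a double bond, and the triple bond C1-C3 stands as a double bond on the right. The one group that is changed sits on C2: the methoxy member carries a methoxy group there, joined through its oxygen, and the hydroxymethyl member a hydroxymethyl group, joined through its methylene carbon. On the left-hand side C2 is the other chain end. On the right-hand side it is a ring carbon bonded to C5 and C3, so on both sides the group stands directly on an atom whose bonds change.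

For both members the reaction energy is taken between the separate, relaxed molecules of the two sides, right-hand side less left-hand side; the four reaction energies are electronic energies, computed for the gas phase; lower means more negative or less positive, and a lower member is named only where the two differ by more than 1.0 kcal/mol; the structures of reactants and products were optimised once, at B3LYP-D3(BJ)/def2-SVP, and both levels use them.

At M06-2X/def2-TZVP the methoxy member shows a reaction energy of -52.7 kcal/mol, the hydroxymethyl member one of -57.7 kcal/mol; the difference comes to 5.0 kcal/mol, and the lower value belongs to the hydroxymethyl member.

At ωB97M-V/def2-TZVP the reaction energy of the methoxy member is -57.3 kcal/mol and that of the hydroxymethyl member -61.7 kcal/mol; the hydroxymethyl member's reaction energy is the lower of the two, by 4.4 kcal/mol.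

On paper, the hydroxymethyl member's reaction forwards and the methoxy member's backwards add up to an exchange, whose energy is the hydroxymethyl member's reaction energy less the methoxy member's.

The step from M06-2X/def2-TZVP to ωB97M-V/def2-TZVP changes the reaction energy of the methoxy member by -4.6 kcal/mol and that of the hydroxymethyl member by -4.0 kcal/mol; the difference was -5.0 kcal/mol and becomes -4.4 kcal/mol: a change of 0.6 kcal/mol.

From 157 reactions of this class 112 pairs were formed and counted: 0.2 kcal/mol is the median size of a difference's change, 3.9 kcal/mol that of a reaction energy's shift; in eight pairs out of ten the change is 0.5 kcal/mol or less; a lower member is named at M06-2X/def2-TZVP in 89 pairs; at ωB97M-V/def2-TZVP that member stays lower in 83, gives way in none, and the call is too close in 6; the pairs counted for the class include this pair.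

If a further pair from the class is to be judged, no correction is applied: the difference at M06-2X/def2-TZVP is taken over at ωB97M-V/def2-TZVP, and eight times out of ten that misses by 0.5 kcal/mol or less; in 83 of the 89 ranked pairs the lower member stays the same; one reaction energy alone shifts by 3.9 kcal/mol in the median, at least double the 0.2 kcal/mol of a difference; the accuracy of either level is not what these counts test.

Held against that rule, this pair's difference changes by 0.6 kcal/mol, outside the rule's 0.5 kcal/mol; at M06-2X/def2-TZVP as at ωB97M-V/def2-TZVP, the lower reaction energy belongs to the hydroxymethyl member.

How often such an estimate holds was counted on some computed cases of the class; for further cases it may hold less often.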